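What stands on the reacting atoms in `CC(C)C[N+:2]([B-:7](F)(F)[CH2:6][CH:4]=[CH2:9])=[CH2:1]>>CC(C)C[N:2]([B:7](F)F)[CH2:1][CH2:9][CH:4]=[CH2:6]`? N2 carries an isobutyl group, a double bond to C1 and a single bond to B7, and it bears the formal positive charge. B7 bears the formal negative charge and holds two fluorine atoms besides C6. C6 is the methylene carbon of the allyl chain, joined through C4 to C9, the methylene end of the double bond. C1 is a methylene end as well, and nothing but hydrogen sits on it or on C9.

The step drawn here, read from left to right, is a transfer of the allyl group from boron to the imine carbon within the adduct of an allylborane with an imine, over a ring of six, giving an aminoborane.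

The drawing fixes the bookkeeping: C9-C1 forms and C6-B7 breaks. C4-C6 rises to a double bond, C9-C4 drops to a single bond, and N2-C1 drops to a single bond. The drawing leaves the rest open. Does the path pass through an intermediate? How long are the two bonds at the saddle point, and does one run ahead of the other? How high is the climb, and how much of that height depends on the method?

Take the intermediate: the path has a single stage. The ring of six atoms at the transition state is a boat. Its geometry has 2.15 Å for C9-C1 and 1.92 Å for C6-B7 at the transition state. A distance needs a yardstick, and the ends of the path provide one, with a C6-B7 distance of 1.63 Å at the reactant end of the path and a C9-C1 distance of 1.54 Å at the product end of the path.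

Distances alone leave the progress of each bond unsettled. Bond orders are Wiberg bond orders in the IAO basis and charges are IAO charges, at B3LYP-D3(BJ)/def2-SVP. How far has each bond come? C9-C1 stands at 42% of its change in bond order at the transition state, and C6-B7 stands at 40% of its change in bond order. Does either bond have the edge? At the transition state, C9-C1 and C6-B7 are about equally far along, with a synchronicity of 0.98 at the transition state. Where does this point lie between the two ends? The saddle point is central. And B7-N2, drawn single on both sides? The computed saddle point has a bond order of 0.90 for B7-N2 at the transition state.

What remains is the energy. What follows is electronic energy with zero-point energy at ωB97M-V/def2-TZVP on geometries from B3LYP-D3(BJ)/def2-SVP in the gas phase, with each barrier counted from the reactant at its lowest located minimum, wherever nothing else is named. How firm is the height of the step across methods? The barrier in electronic energy with zero-point energy above the reactant at its lowest located minimum in the gas phase, always with the saddle point and the minima on both sides as optimised at B3LYP-D3(BJ)/def2-SVP, comes to 11.3 kcal/mol at B3LYP-D3(BJ)/def2-SVP, 13.3 kcal/mol at M06-2X/6-31G(d), 10.8 kcal/mol at PBE0-D3(BJ)/def2-TZVP, 14.0 kcal/mol at ωB97X-D/def2-SVP and 15.7 kcal/mol at ωB97M-V/def2-TZVP. What does a continuum medium do to it? At B3LYP-D3(BJ)/def2-SVP, in electronic energy, the SMD (solvation model based on density) continuum model of acetonitrile in place of the gas phase raises the barrier, counted from the reactant at its lowest located minimum, by 3.5 kcal/mol.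

Where does the step end? The calculation arrives at a reaction energy of -23.2 kcal/mol between the reactant and the product, each at its lowest located minimum, in electronic energy with zero-point energy at ωB97M-V/def2-TZVP//B3LYP-D3(BJ)/def2-SVP in the gas phase.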